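The forecaster's first thought on seeing the structures was a question: what do these two molecules do to each other in `CO[c:3]1[cH:6][cH:8]o[cH:1]1.FC(F)[CH:7]=[O:5]>>CO[C:3]1=[CH:6][C@H:8]2O[C@@H:1]1[C@@H:7](C(F)F)[O:5]2`?

The step drawn here, read from left to right, is a hetero-Diels-Alder reaction of a diene with a heterodienophile.

Partner A is `CO[c:3]1[cH:6][cH:8]o[cH:1]1`, which bears C1, C3, C6 and C8, and partner B is `[O:5]=[CH:7]C(F)F`, which bears O5 and C7.

The drawing settles some things. C1 and C8, the two ring carbons beside the ring oxygen, are the ends of the diene. The methoxy group sits on C3, and the difluoromethyl group sits on C7. Two bonds form, C1-C7 and C8-O5, while C7-O5, C1-C3 and C6-C8 drop to single bonds and C3-C6 rises to a double bond.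

What has to be known next is whether the two new bonds grow evenly. The forecaster reasoned that the lone pair of the methoxy group would pass through the ring double bond to C1. It expected C1 to be the most electron-rich carbon of the diene. It thought the difluoromethyl group would make C7 markedly electrophilic. The forecaster concluded that C1-C7 would lead and that C8-O5 would stay long. It guessed a length for each bond on those grounds.

How high should the climb be? The forecaster reasoned that the ring would be a reluctant diene because it would have to give up its stability. It also expected the bicyclic product to add to the cost. It thought the match between the two partners would lower that cost. It weighed these against each other and guessed a figure for the barrier.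

Where on the path should the transition state stand? The forecaster pictured the short bond as partly formed and the long bond as formed only slightly. It concluded that the transition state would be central.

Each of these claims needs its number, and the distances come first. The optimised structure has C1-C7 measuring 1.82 Å at the transition state. The forecast of 2.05 Å for C1-C7 came out 0.23 Å too long. The same structure has C8-O5 measuring 2.11 Å. The forecast of 2.45 Å for C8-O5 came out 0.34 Å too long. For scale, the path ends with C1-C7 measuring 1.57 Å at the product end of the path and C8-O5 measuring 1.47 Å.

Now to the bonding itself: by bond order is meant the Wiberg bond order in the IAO basis, by charge the IAO charge, at B3LYP-D3(BJ)/def2-SVP. On that measure, the bond order of C1-C7 at the transition state, 0.63, is larger than that of C8-O5, 0.31. Set against the whole change, C1-C7 stands at 66% of its change in bond order at the transition state, and C8-O5 stands at 33% of its change in bond order. On average the two forming bonds stand at 50% of their change in bond order. The blind forecast that the transition state would be central holds: the transition state is central. What of the sequence and the shape of the path? Along the path C1-C7 changes before C8-O5, and the path has a single stage.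

Which pair of frontier orbitals stands closer? The gap from the HOMO of partner A to the LUMO of partner B at B3LYP-D3(BJ)/def2-SVP, 3.9 eV, is smaller than the gap from the HOMO of partner B to the LUMO of partner A at B3LYP-D3(BJ)/def2-SVP, 8.1 eV. In the charges, partner A has given up 0.38 e of charge at the transition state, and partner B has taken up 0.38 e of charge at the transition state.

That leaves the energies, and their terms must be fixed before any figure counts: unless something else is named, an energy here is an electronic energy at ωB97M-V/def2-TZVP on geometries from B3LYP-D3(BJ)/def2-SVP in the gas phase and a barrier is counted from the separated molecules. Between the two sides of the step lies a -9.5 kcal/mol reaction energy between the separate, relaxed molecules of the two sides, in electronic energy at ωB97M-V/def2-TZVP//B3LYP-D3(BJ)/def2-SVP in the gas phase. The path to the saddle point has an 11.3 kcal/mol barrier above the separated molecules, in electronic energy at ωB97M-V/def2-TZVP//B3LYP-D3(BJ)/def2-SVP in the gas phase. The blind forecast of 20.0 kcal/mol for the barrier in electronic energy above the separated molecules at ωB97M-V/def2-TZVP//B3LYP-D3(BJ)/def2-SVP in the gas phase came out 8.7 kcal/mol too high.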